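How high is the barrier of the step `C1[C@]2(Oc3[c:4]([cH:3][c:5]4oc5c(c6c(oc5c4c13)cc(cc6O)O)=O)[O:2][C:1]([CH:10]=[CH2:8])(C)C)C(C)=CCCC2(C)C>>[O:2]=[C:4]1C2=C(c3[c:5]([C@@H:3]1[CH2:8][CH:10]=[C:1](C)C)oc1c3oc3c(c1=O)c(cc(O)c3)O)C[C@]1(O2)C(=CCCC1(C)C)C`, and how long are the changing bonds C8-C3 and C1-O2 at its transition state?

The forecaster reasoned that the main cost of this step should lie in disturbing the central benzene ring. The drawing shows a Claisen shift of an allyl aryl ether.

In the reactant, O2 joins the ring carbon C4 to C1. C1 bears two methyl groups and a vinyl group, whose carbons are C10 and C8. C3 is a ring carbon with one hydrogen, bonded to C4 and C5. In the product, C3 bears a hydrogen and the methylene carbon C8, C4 is a ketone carbon, and C1 and C10 are doubly bonded. Between the two pictures C8-C3 forms and C1-O2 breaks. O2-C4 becomes double, C10-C1 turns into a double bond, and C8-C10 falls to a single bond.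

The forecaster reasoned that the two methyl groups on C1 should stabilise developing cationic or radical character there. It expected them to weaken the carbon-oxygen bond as well. It thought that the trisubstituted alkene of the product should also bring the barrier down. The forecaster judged that the heavily fused ring should be less costly to disturb. It reasoned that the oxygen neighbour on C5 should make C3 more nucleophilic. It expected these two effects to help modestly.

For the transition state the forecaster expected bond breaking to run ahead of bond making. It reasoned that the tertiary centre should stretch C1-O2 substantially. It expected C8-C3 to remain long, since the step should be endothermic and the transition state should be late in carbon-oxygen cleavage.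

Both energies and geometries are those of OrbMol v2 (a neural network potential). For the energies, the scale is gas-phase electronic energy, from the minimum at the start of the path. The step comes with a reaction energy of 3.0 kcal/mol, from the first minimum to the last. The computation finds a barrier of 29.7 kcal/mol. The blind forecast of 30.0 kcal/mol for the barrier lies 0.3 kcal/mol over the calculated value. The path began from one starting conformer.

Now the bonds. The Wiberg bond orders were taken from GFN2-xTB. Around C3 and C4 the computed structure shows C4-C3 with a bond order of 1.20 at the saddle point, C3-C5 with a bond order of 1.25 and O2-C4 with a bond order of 1.48. In the allyl part stand C10-C1 with a bond order of 1.40 and C8-C10 with a bond order of 1.50. The two bonds that break and form appear as C1-O2 with a bond order of 0.24 and C8-C3 with a bond order of 0.31.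

The reactant has a C1-O2 distance of 1.46 Å at the path's start. The breaking bond appears in the saddle structure as C1-O2 measuring 2.15 Å at the saddle point. The guess of 2.35 Å for C1-O2 is 0.20 Å longer than the calculated value.

The product has C8-C3 at 1.57 Å in the path's last minimum. The forming bond appears in the saddle structure as C8-C3 measuring 2.22 Å at the transition state. The forecast of 2.50 Å for C8-C3 is 0.28 Å longer than the calculated value. The potential was built to copy ωB97M-V/def2-TZVPD. One shift fitted to DFT on similar steps lowered the energy of the saddle point by three tenths of a kcal/mol.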